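In `C[Se:7]c1ccco1.C1CC1[C:9](=[O:4])[O:1][OH:2]>>C[Se@@:7](c1ccco1)=[O:2].C1CC1[C:9]([OH:4])=[O:1]`, the bonds to be made are Se7-O2 and H2-O4, and the bonds to be broken are O2-H2 and O2-O1. As drawn, from left to right, this step is an oxidation of a selenide to the selenoxide by a peracid. The selenium atom Se7 carries a methyl group and a five-membered ring with one oxygen atom, and the peracid carries a three-membered carbon ring on C9. O2 is the outer oxygen atom of the peroxy group: it holds H2, and O1 joins it to C9. In the products, O2 stands on Se7 and the former H2 stands on O4. As drawn, O1-C9 rises to a double bond and C9-O4 drops to a single bond. The saddle point and the minima on both sides were optimised at B3LYP-D3(BJ)/def2-SVP, and each other level is a single point on those structures. How high is the barrier at the level of the geometry, what is the reaction energy there, and how far do these numbers differ from level to level? The setting, unless another is named: electronic energy, B3LYP-D3(BJ)/def2-SVP, the gas phase, with a barrier measured from the complex of the two partners. For this step the calculation gives a 14.5 kcal/mol barrier at B3LYP-D3(BJ)/def2-SVP in the gas phase, in electronic energy, above the complex of the two partners. Beside it stands a reaction energy of -32.3 kcal/mol at B3LYP-D3(BJ)/def2-SVP in the gas phase, in electronic energy, between the minima at the two ends of the path. The next level keeps everything but the basis set. Its single point yields a 13.6 kcal/mol barrier at B3LYP-D3(BJ)/6-31G(d)//B3LYP-D3(BJ)/def2-SVP in the gas phase, in electronic energy, above the complex of the two partners. The same structures there have a reaction energy of -29.9 kcal/mol at B3LYP-D3(BJ)/6-31G(d)//B3LYP-D3(BJ)/def2-SVP in the gas phase, in electronic energy, between the minima at the two ends of the path. With B3LYP-D3(BJ)/def2-SVP as the reference, B3LYP-D3(BJ)/6-31G(d)//B3LYP-D3(BJ)/def2-SVP moves the barrier, counted from the complex of the two partners, by no more than 0.9 kcal/mol, in electronic energy in the gas phase: the two values count as about the same. Then the basis set of the geometry stays and the functional changes. This single point returns a 17.2 kcal/mol barrier at PBE0-D3(BJ)/def2-SVP//B3LYP-D3(BJ)/def2-SVP in the gas phase, in electronic energy, above the complex of the two partners. With it comes a reaction energy of -32.5 kcal/mol at PBE0-D3(BJ)/def2-SVP//B3LYP-D3(BJ)/def2-SVP in the gas phase, in electronic energy, between the minima at the two ends of the path. With B3LYP-D3(BJ)/def2-SVP as the reference, PBE0-D3(BJ)/def2-SVP//B3LYP-D3(BJ)/def2-SVP gives a barrier, counted from the complex of the two partners, that is 2.7 kcal/mol higher, in electronic energy in the gas phase. The same functional is then paired with a second basis set. That combination yields a 14.4 kcal/mol barrier at PBE0-D3(BJ)/def2-TZVP//B3LYP-D3(BJ)/def2-SVP in the gas phase, in electronic energy, above the complex of the two partners. Its companion is a reaction energy of -37.2 kcal/mol at PBE0-D3(BJ)/def2-TZVP//B3LYP-D3(BJ)/def2-SVP in the gas phase, in electronic energy, between the minima at the two ends of the path. With B3LYP-D3(BJ)/def2-SVP as the reference, PBE0-D3(BJ)/def2-TZVP//B3LYP-D3(BJ)/def2-SVP moves the barrier, counted from the complex of the two partners, by no more than 0.1 kcal/mol, in electronic energy in the gas phase: the two values count as about the same. A third functional now stands on the basis set of the geometry. The step then has a 23.7 kcal/mol barrier at ωB97X-D/def2-SVP//B3LYP-D3(BJ)/def2-SVP in the gas phase, in electronic energy, above the complex of the two partners. The two ends of the step are separated by a reaction energy of -31.9 kcal/mol at ωB97X-D/def2-SVP//B3LYP-D3(BJ)/def2-SVP in the gas phase, in electronic energy, between the minima at the two ends of the path. With B3LYP-D3(BJ)/def2-SVP as the reference, ωB97X-D/def2-SVP//B3LYP-D3(BJ)/def2-SVP gives a barrier, counted from the complex of the two partners, that is 9.2 kcal/mol higher, in electronic energy in the gas phase. The remaining level differs from that one in both functional and basis set. Its single point returns a 22.7 kcal/mol barrier at ωB97M-V/def2-TZVP//B3LYP-D3(BJ)/def2-SVP in the gas phase, in electronic energy, above the complex of the two partners. Next to that barrier stands a reaction energy of -34.9 kcal/mol at ωB97M-V/def2-TZVP//B3LYP-D3(BJ)/def2-SVP in the gas phase, in electronic energy, between the minima at the two ends of the path. With B3LYP-D3(BJ)/def2-SVP as the reference, ωB97M-V/def2-TZVP//B3LYP-D3(BJ)/def2-SVP gives a barrier, counted from the complex of the two partners, that is 8.2 kcal/mol higher, in electronic energy in the gas phase.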